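`C/[CH:7]=[CH:6]/[CH:5]=[CH2:8].CC1(C)CC(C)(C)[C:9]1=[S:2]>>CC1(C)CC(C)(C)[C:9]12[C@H:7](C)[CH:6]=[CH:5][CH2:8][S:2]2`

`N#C/[CH:7]=[CH:6]/[CH:5]=[CH2:8].CC1(C)CC(C)(C)[C:9]1=[S:2]>>CC1(C)CC(C)(C)[C:9]12[C@H:7](C#N)[CH:6]=[CH:5][CH2:8][S:2]2`

The pair shown is made of two reactions of a single class: each time, from left to right as drawn, a hetero-Diels-Alder reaction of a diene with a thiocarbonyl compound.

Both reactions start from one thiocarbonyl compound, `CC1(C)CC(C)(C)[C:9]1=[S:2]`, a four-membered carbon ring in which C9 carries a double bond to S2 and each of the two ring carbons next to C9 bears two methyl groups. Its partner on the left-hand side is a diene, `[CH2:8]=[CH:5]/[CH:6]=[CH:7]/C` in the methyl member and `[CH2:8]=[CH:5]/[CH:6]=[CH:7]/C#N` in the cyano member, with the double bonds C5-C8 and C7-C6 joined by the single bond C6-C5. The right-hand side holds one molecule: `C[C@@H]1C=CCSC12C(C)(C)CC2(C)C` in the methyl member and `CC1(C)CC(C)(C)C12SCC=C[C@H]2C#N` in the cyano member. In each, a new six-membered ring of five carbons and one sulfur shares a single carbon with the four-membered ring, which makes the product a spiro compound.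

In both reactions two bonds form, C7-C9 and C8-S2. C9-S2, C7-C6 and C5-C8 each drop to a single bond, and C6-C5 rises to a double bond. The three double bonds of the left-hand side are gone, and the atoms they joined remain bonded.

The one group changed is the substituent on C7: a methyl group in the methyl member, a cyano group in the cyano member. On the left-hand side, C7 is the end of the diene opposite C8. On the right-hand side, the group is still on C7, now a ring carbon bonded to C9 and C6 and carrying one hydrogen. On both sides, then, the group stands directly on an atom whose bonds change.

A difference of 1.0 kcal/mol or less is too close to call; above that, the lower reaction energy is the more negative or less positive one; for both members the reaction energy is taken between the separate, relaxed molecules of the two sides, right-hand side less left-hand side; the structures of reactants and products were optimised once, in the gas phase, and both media use them; neither the kind of energy nor the level changes: each number is an electronic reaction energy at B3LYP-D3(BJ)/def2-SVP.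

Taken in the gas phase, the reaction energy is -20.3 kcal/mol in the methyl member's case and -27.8 kcal/mol in the cyano member's, so that the cyano member lies 7.5 kcal/mol lower.

The reaction energies in a conductor-like polarizable continuum model of acetonitrile are -18.5 kcal/mol (the methyl member) and -26.3 kcal/mol (the cyano member); the two differ by 7.8 kcal/mol, with the cyano member the lower.

The difference, the cyano member's reaction energy less the methyl member's, is what a formal exchange would cost or give: the cyano member's reaction forwards together with the methyl member's backwards.

Putting the conductor-like model of acetonitrile in place of the gas phase shifts the methyl member's reaction energy by +1.8 kcal/mol and the cyano member's by +1.5 kcal/mol; the difference reads -7.5 kcal/mol in the gas phase and -7.8 kcal/mol in the conductor-like model of acetonitrile and so changes by 0.3 kcal/mol.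

Within the class (32 counted pairs from 54 reactions), a reaction energy shifts by 1.5 kcal/mol in the median, a difference by 0.2 kcal/mol (sizes only); eight in ten differences change by 0.5 kcal/mol at most; of 26 pairs with a lower member in the gas phase, that member is still the lower in the conductor-like model of acetonitrile in 26, the other one in none, and the call is too close in none; the pairs counted for the class include this pair.

If a further pair from the class is to be judged, estimate the difference in the conductor-like model of acetonitrile by the one in the gas phase; eight times out of ten the two lie within 0.5 kcal/mol; the lower member stays the lower in 26 of 26 pairs that can be ranked; single reaction energies are shifted at least twice as much, 1.5 kcal/mol against 0.2 kcal/mol in the median; the counts compare one setting with the other and give no verdict on the continuum model.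

Held against that rule, this pair's difference changes by 0.3 kcal/mol, within the rule's 0.5 kcal/mol; the ranking is the same both times: the cyano member lies lower in the gas phase and in the conductor-like model of acetonitrile.

How often such an estimate holds was counted on some computed cases of the class; for further cases it may hold less often.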